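Bonds to make, for `O=[C:8]=[C:1](Cl)Cl.FC(F)(F)C[C:3]#[CH:6]>>O=[C:8]1[C:1](Cl)(Cl)[CH:6]=[C:3]1CC(F)(F)F`: C1-C6 and C8-C3. C1 is the ketene carbon with the two chlorines, and C8 is the carbonyl carbon bonded to it. C6 is the alkyne end with its hydrogen, and C3 is the alkyne carbon that carries the chain with the trifluoromethyl group. C1-C8 drops to a single bond. C3-C6 goes from triple to double as drawn. The product `O=C1C(CC(F)(F)F)=CC1(Cl)Cl` has a four-membered ring. As drawn, from left to right, this step is a [2+2] cycloaddition of a ketene with an alkyne to a cyclobutenone.

Two things are open. How high is the saddle point on this path? And when somebody quotes "the barrier", which kind of energy and which zero stand behind the number?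

My reference convention: unless something else is named, an energy here is an electronic energy at ωB97M-V/def2-TZVP on geometries from B3LYP-D3(BJ)/def2-SVP in the gas phase and a barrier is counted from the separated molecules. Read that way, the saddle point carries a barrier that comes to 20.5 kcal/mol above the separated molecules, in electronic energy at ωB97M-V/def2-TZVP//B3LYP-D3(BJ)/def2-SVP in the gas phase.

Next I walk through the kinds of energy, one term at a time, keeping the separated molecules as the zero. Zero-point energy goes in next, and the calculation has a barrier that comes to 20.4 kcal/mol above the separated molecules, in electronic energy with zero-point energy at ωB97M-V/def2-TZVP//B3LYP-D3(BJ)/def2-SVP in the gas phase. The enthalpy of activation is the heat content of the saddle point minus that of the starting molecules, with zero-point and thermal energy included. For the enthalpy, the saddle point has a barrier that comes to 20.2 kcal/mol above the separated molecules, in enthalpy at ωB97M-V/def2-TZVP//B3LYP-D3(BJ)/def2-SVP in the gas phase. Next on my list is free energy, where the computed saddle point has a barrier that comes to 32.2 kcal/mol above the separated molecules, in free energy (harmonic, 1 atm) at ωB97M-V/def2-TZVP//B3LYP-D3(BJ)/def2-SVP in the gas phase. Going from electronic energy to free energy (harmonic, 1 atm) at B3LYP-D3(BJ)/def2-SVP in the gas phase raises the barrier, counted from the separated molecules, by 11.7 kcal/mol. The low modes are the next switch: treated after Grimme, the saddle point has a barrier that comes to 33.6 kcal/mol above the separated molecules, in free energy (low modes after Grimme, 1 atm) at ωB97M-V/def2-TZVP//B3LYP-D3(BJ)/def2-SVP in the gas phase. The standard state is the last switch, with a barrier that comes to 30.3 kcal/mol above the separated molecules, in free energy (harmonic, 1 M) at ωB97M-V/def2-TZVP//B3LYP-D3(BJ)/def2-SVP in the gas phase and then a barrier that comes to 31.7 kcal/mol above the separated molecules, in free energy (low modes after Grimme, 1 M) at ωB97M-V/def2-TZVP//B3LYP-D3(BJ)/def2-SVP in the gas phase.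

The other open matter is the zero. Two partners give two candidates: the separated molecules, or the complex that they form, which is the minimum at the reactant end of the path. Counted from that complex, the saddle point has a barrier that comes to 23.4 kcal/mol above the complex of the two partners, in electronic energy at ωB97M-V/def2-TZVP//B3LYP-D3(BJ)/def2-SVP in the gas phase. The enthalpy from that zero comes out as a barrier that comes to 21.9 kcal/mol above the complex of the two partners, in enthalpy at ωB97M-V/def2-TZVP//B3LYP-D3(BJ)/def2-SVP in the gas phase. In free energy, the same count gives a barrier that comes to 26.0 kcal/mol above the complex of the two partners, in free energy (harmonic, 1 atm) at ωB97M-V/def2-TZVP//B3LYP-D3(BJ)/def2-SVP in the gas phase. For the distance between the two zeros, counted from the complex of the two partners the barrier in electronic energy at B3LYP-D3(BJ)/def2-SVP in the gas phase is 5.2 kcal/mol higher than counted from the separated molecules. One caution: in a basis of this size each partner borrows the other's basis functions once the two are close, which lowers the complex and the transition state by a few kcal/mol against the separated molecules (basis-set superposition).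

Where does the step lead? Two reaction energies close these notes. The path has a reaction energy of -52.7 kcal/mol between the minima at the two ends of the path, in electronic energy at B3LYP-D3(BJ)/def2-SVP in the gas phase. The step shows a reaction energy of -52.5 kcal/mol between the minima at the two ends of the path, in electronic energy at ωB97M-V/def2-TZVP//B3LYP-D3(BJ)/def2-SVP in the gas phase.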